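Let us take this step slowly, and you start where you always start, with the drawing. The reactant is `N[C:4](=O)[CH2:2]O[CH:1]=[O:5]`. What sits on the reacting atoms? C4 is the carbon of a primary amide: it carries an amino group and a doubly bonded oxygen, and its remaining bond goes to the methylene carbon C2. C2 in turn is bound to an oxygen, and that oxygen is bound to C1, the carbon of a formyl group. C1 bears one hydrogen and the carbonyl oxygen O5. You have, then, an amide at one end of the chain and a formate ester at the other, with one methylene group between them.

Now look at the product, `N[C:4](=O)[O:5][CH:1]=[O+][CH2-:2]`. What has happened to the amide carbon? It has left C2 and arrived on O5. The bond C4-C2 breaks, and the bond C4-O5 forms. O5 was drawn doubly bonded to C1, and in the product C1-O5 drops to a single bond. The double bond is now drawn from C1 to the ester oxygen, which takes a formal positive charge, and C2, left with two hydrogens, takes the formal negative one. A neutral molecule with no formal charges turns into one with two of them on neighbouring atoms.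

What do you want to know next? How high is the barrier of such a migration, and what does the charge-separated product cost? And once you have a value, how does it read when another level is applied to the same structures? You need a convention before any energy appears: unless something else is named, an energy here is an electronic energy at B3LYP-D3(BJ)/def2-SVP in the gas phase, and a barrier is counted from the minimum at the reactant end of the path.

At the level where the structures were optimised, the migration has a barrier in electronic energy above the minimum at the reactant end of the path at B3LYP-D3(BJ)/def2-SVP in the gas phase that comes to 80.6 kcal/mol. For the product the calculation finds a 67.3 kcal/mol reaction energy in electronic energy between the minima at the two ends of the path at B3LYP-D3(BJ)/def2-SVP in the gas phase.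

What does the dispersion term contribute? Switch it off and you get a barrier in electronic energy above the minimum at the reactant end of the path at B3LYP/def2-SVP//B3LYP-D3(BJ)/def2-SVP in the gas phase that comes to 81.1 kcal/mol. As for the difference, at B3LYP-D3(BJ)/def2-SVP, in electronic energy, the D3(BJ) dispersion term moves the barrier, counted from the minimum at the reactant end of the path, by 0.4 kcal/mol, which counts as about the same.

Next you change level and keep the structures. A single point then yields a barrier in electronic energy above the minimum at the reactant end of the path at M06-2X/def2-TZVP//B3LYP-D3(BJ)/def2-SVP in the gas phase that comes to 85.6 kcal/mol. Against the starting value, set against B3LYP-D3(BJ)/def2-SVP, M06-2X/def2-TZVP//B3LYP-D3(BJ)/def2-SVP raises the barrier, counted from the minimum at the reactant end of the path, by 5.0 kcal/mol, both in electronic energy in the gas phase. The product at this level comes with a 73.3 kcal/mol reaction energy in electronic energy between the minima at the two ends of the path at M06-2X/def2-TZVP//B3LYP-D3(BJ)/def2-SVP in the gas phase.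

One level remains on our list. Here the computed result is a barrier in electronic energy above the minimum at the reactant end of the path at ωB97M-V/def2-TZVP//B3LYP-D3(BJ)/def2-SVP in the gas phase that comes to 86.4 kcal/mol. The reaction comes out with a 76.7 kcal/mol reaction energy in electronic energy between the minima at the two ends of the path at ωB97M-V/def2-TZVP//B3LYP-D3(BJ)/def2-SVP in the gas phase. And for the shift of the barrier, set against B3LYP-D3(BJ)/def2-SVP, ωB97M-V/def2-TZVP//B3LYP-D3(BJ)/def2-SVP raises the barrier, counted from the minimum at the reactant end of the path, by 5.8 kcal/mol, both in electronic energy in the gas phase.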